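`C[C:4](=O)[NH2:3].N/[CH:7]=[N:9]\O`

Four atoms make up the ring in which the bonds change at the transition state: N3, C7, N9 and C4. One partner, `C[C:4]([NH2:3])=O`, supplies C4 and N3, bonded to each other. The other supplies C7 and N9, joined by a double bond: it is `N/[CH:7]=[N:9]\O` in the hydroxy member and `N/[CH:7]=[N:9]\N` in the amino member. N3-C7 forms, C4-N9 forms, C4-N3 breaks and C7-N9 drops to a single bond. The products are `CC(=O)N(O)C(N)N` and `CC(=O)N(N)C(N)N`, in the same order of members.

The two reactions differ in one group: N9 carries either a hydroxy group or an amino group. C7 carries an amino group in both members. The varied group therefore stands directly on a reacting atom, the one that takes on the new bond to C4.

What has to be known? Does the exchange on N9 touch the barrier, and by how much? Does it touch the bonds in the ring? Does it touch the charge on N9, or the place where the step ends?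

Any energy needs a stated footing: unless something else is named, an energy here is an electronic energy at ωB97M-V/def2-TZVP on geometries from B3LYP-D3(BJ)/def2-SVP in the gas phase, and a barrier is counted from the complex of the two partners. In the calculation, going from the amino member to the hydroxy member raises the barrier in electronic energy above the complex of the two partners at ωB97M-V/def2-TZVP//B3LYP-D3(BJ)/def2-SVP in the gas phase by 4.7 kcal/mol, from 47.3 kcal/mol to 52.0 kcal/mol.

A barrier alone leaves the transition state unseen. How far has each bond come there? Two measures serve for this question: the bond orders are of Wiberg's kind, in the IAO basis and the charges are IAO charges, at B3LYP-D3(BJ)/def2-SVP.

The next bond to ask about is C4-N9, which ends on the atom with the varied group. Has it come further than C4-N3, the bond that C4 has to give up? At the transition state of the amino member, C4-N9 is further along than C4-N3, and C4-N9 is further along than C4-N3 at the transition state of the hydroxy member. And what of N3-C7, the other new bond? N3-C7 and C4-N3 are about equally far along at the transition state of the amino member.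

Do the two members part in these bonds, or in the charges around the ring? The two members are about the same in the share of its change in bond order that N3-C7 has made, the share of its change in bond order that C4-N9 has made, the share of its change in bond order that C4-N3 has made, the charge on C7, the charge on C4 and the charge on N3, all at the transition state. And where on the path does the saddle point stand? Here the transition state is central in both members.

The comparison above names C7, C4 and N3 and leaves N9 open. What charge does the atom with the varied group carry? The charge on N9 at the transition state of the amino member, -0.25 e, is more negative than that at the transition state of the hydroxy member, -0.16 e.

Where does each member end up? The reaction energy in electronic energy between the minima at the two ends of the path at ωB97M-V/def2-TZVP//B3LYP-D3(BJ)/def2-SVP in the gas phase for the hydroxy member, 10.7 kcal/mol, is higher than that for the amino member, 2.8 kcal/mol.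

One doubt remains: how far does the barrier hang on the method behind the energies? The calculation behind the geometries shows a barrier for the amino member of 48.9 kcal/mol in electronic energy above the complex of the two partners at B3LYP-D3(BJ)/def2-SVP in the gas phase. Beside it stands a barrier for the hydroxy member of 53.4 kcal/mol in electronic energy above the complex of the two partners at B3LYP-D3(BJ)/def2-SVP in the gas phase.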